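The opening thought starts from this drawing: `CC(=O)N(C)[C:8]1=[CH:9][CH:2]=[CH:1][C@:6]1(C)[CH:4]=O>>CC(=O)N(C)[C@@:8]1([CH:4]=O)[CH:9]=[CH:2][CH:1]=[C:6]1C`. The forecaster thought of a formyl group walking around a five-membered ring, and it pictured the group leaving one ring carbon for another. As drawn, from left to right, this step is a [1,5]-sigmatropic shift of an acyl group around a cyclopentadiene ring.

Read the drawing the way a chemist reads any ring. On the left, C6 is the saturated ring carbon, and it carries a methyl group and the formyl carbon C4. C8 sits next to it in the ring and carries the nitrogen of the acetamido group, and that nitrogen also bears a methyl group. The ring double bonds lie at C8-C9 and C2-C1. On the right, C8 is the saturated carbon and holds both the nitrogen and the formyl group, while C6 keeps its methyl group. The ring double bonds now lie at C9-C2 and C6-C1. So C4-C6 breaks, C4-C8 is the new bond, C8-C9 and C2-C1 drop to single bonds, and C9-C2 and C6-C1 rise to double bonds.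

The forecaster reasoned that the formyl group should migrate well because its carbonyl could overlap with the end of the diene as the new bond formed and its oxygen could accept charge. The forecaster thought the nitrogen on C8 would raise the electron density where the formyl carbon arrived, which is probably mistaken because such a nitrogen enriches C9 and C1 rather than its own carbon, and it reasoned that this supposed rise should trim the barrier a little. The forecaster argued that the product would trade the conjugation of the nitrogen with the ring for an alkyl-substituted diene and an aldehyde next to nitrogen. The forecaster concluded that the two ends of the step should lie close in energy. The forecaster inferred a central transition state from that balance. Both C4-C6 and C4-C8 should be stretched at that point, and the forming bond C4-C8 should come out slightly longer than the breaking bond C4-C6. The forecaster guessed a figure for the barrier and a figure for each bond length.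

Now to the calculation, one question at a time. The path runs in one stage, and the saddle point has a single imaginary frequency of 451i cm-1.

Next, the bond that has to go. The calculation opens with C4-C6 measuring 1.55 Å at the reactant end of the path, and the next stop on the way is C4-C6 measuring 1.91 Å at the transition state. The forecast of 2.15 Å for C4-C6 was 0.24 Å too long.

Then the bond that has to be made. The path closes with C4-C8 measuring 1.56 Å at the product end of the path, and the stop on the way has C4-C8 measuring 1.89 Å at the transition state. The forecast of 2.22 Å for C4-C8 was 0.33 Å too long. Set side by side, C4-C8 at the transition state, 1.89 Å, and C4-C6, 1.91 Å, are about the same.

How far have the bonds come at that stop? Charges are IAO charges and bond orders are Wiberg bond orders in the IAO basis, at B3LYP-D3(BJ)/def2-SVP. At the formyl carbon stand C4-C8 with a bond order of 0.42 at the transition state and C4-C6 with a bond order of 0.41. Around the ring stand C6-C1 with a bond order of 1.31 and C9-C2 with a bond order of 1.46. Beside them come C8-C9 with a bond order of 1.26 and C2-C1 with a bond order of 1.41. C4-C8 has made 45% of its change in bond order, and C4-C6 has made 57% of its change in bond order. On average the two forming and breaking bonds stand at 51% of their change in bond order, with a synchronicity of 0.88 at the transition state. Now the vibration that carries the molecule across. C4-C8 makes up 48% of the stretching of the two forming and breaking bonds in the imaginary mode, and C4-C6 makes up 52% of the stretching of the two forming and breaking bonds in the imaginary mode. On the shape of the saddle point, the blind forecast that the transition state would be central holds: the transition state is central.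

Now the height of the climb. What follows is electronic energy with zero-point energy at ωB97M-V/def2-TZVP on geometries from B3LYP-D3(BJ)/def2-SVP in the gas phase wherever nothing else is named, with each barrier counted from the minimum at the reactant end of the path. Does a solvent field move the barrier? Going from the gas phase to the SMD (solvation model based on density) continuum model of toluene at B3LYP-D3(BJ)/def2-SVP, in electronic energy, moves the barrier, counted from the minimum at the reactant end of the path, by 0.2 kcal/mol, which counts as about the same. With the second solvent, going from the gas phase to the SMD (solvation model based on density) continuum model of acetonitrile at B3LYP-D3(BJ)/def2-SVP, in electronic energy, moves the barrier, counted from the minimum at the reactant end of the path, by 0.2 kcal/mol, which counts as about the same. Last comes the method. Keeping the structures of the saddle point and of the minima on both sides as B3LYP-D3(BJ)/def2-SVP gave them, the barrier in electronic energy with zero-point energy above the minimum at the reactant end of the path in the gas phase is 12.7 kcal/mol at B3LYP-D3(BJ)/def2-SVP, 13.0 kcal/mol at B3LYP-D3(BJ)/6-31G(d), 11.5 kcal/mol at M06-2X/def2-TZVP, 10.7 kcal/mol at PBE0-D3(BJ)/def2-SVP and 12.8 kcal/mol at ωB97M-V/def2-TZVP. The blind forecast of 21.0 kcal/mol for the barrier in electronic energy with zero-point energy above the minimum at the reactant end of the path at ωB97M-V/def2-TZVP//B3LYP-D3(BJ)/def2-SVP in the gas phase was 8.2 kcal/mol too high.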